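I start with what is drawn. The step is `CC(C)/[N:7]=[CH:8]/[CH:9]=[CH:6]\[O:2][C:3](C)=O>>CC(C)[N:7]([C:3](C)=O)/[CH:8]=[CH:9]\[CH:6]=[O:2]`. On the left, O2 carries an acetyl group through its carbonyl carbon C3, and O2 is also bonded to C6. C6 is double-bonded to C9, C9 is single-bonded to C8, and C8 is double-bonded to N7. N7 carries an isopropyl group. The chain O2, C6, C9, C8, N7 links the two heteroatoms, and the acetyl group stands at its oxygen end. On the right, C3 is bonded to N7, and O2 is a carbonyl oxygen on C6.

I read the changes off the two drawings. N7-C3 forms. O2-C3 breaks. C6-O2 rises to a double bond, and C8-C9 rises to a double bond. N7-C8 drops to a single bond, and C9-C6 drops to a single bond.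

The step drawn here, read from left to right, is a 1,5-shift of an acyl group from oxygen to nitrogen.

Now my questions. How high is the saddle point? From which starting point do I count it? Does its height change with the level of theory?

Before any number, I fix my count: barriers are counted from the reactant at its lowest located minimum; unless something else is named they are given in electronic energy, in the gas phase, at ωB97M-V/def2-TZVP//B3LYP-D3(BJ)/def2-SVP. The calculation gives a 16.8 kcal/mol barrier in electronic energy above the reactant at its lowest located minimum at ωB97M-V/def2-TZVP//B3LYP-D3(BJ)/def2-SVP in the gas phase.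

That settles one zero. The path also has a minimum at its reactant end, and that minimum is a starting point of its own. The saddle point is the same one in both counts. From this second zero, I write down a 10.4 kcal/mol barrier in electronic energy above the minimum at the reactant end of the path at ωB97M-V/def2-TZVP//B3LYP-D3(BJ)/def2-SVP in the gas phase.

Now the level. I keep the geometries and swap the energy method. With the saddle point and the minima on both sides kept as optimised at B3LYP-D3(BJ)/def2-SVP, the barrier in electronic energy above the reactant at its lowest located minimum in the gas phase comes to 13.8 kcal/mol at B3LYP-D3(BJ)/def2-SVP, 19.9 kcal/mol at B3LYP/6-31G(d), 16.8 kcal/mol at M06-2X/6-31G(d), 14.4 kcal/mol at ωB97X-D/def2-SVP and 16.8 kcal/mol at ωB97M-V/def2-TZVP.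

Next I hold the levels one at a time against the level of the geometries. I begin here: set against B3LYP-D3(BJ)/def2-SVP, B3LYP/6-31G(d)//B3LYP-D3(BJ)/def2-SVP raises the barrier, counted from the reactant at its lowest located minimum, by 6.1 kcal/mol, both in electronic energy in the gas phase. Next, set against B3LYP-D3(BJ)/def2-SVP, M06-2X/6-31G(d)//B3LYP-D3(BJ)/def2-SVP raises the barrier, counted from the reactant at its lowest located minimum, by 3.0 kcal/mol, both in electronic energy in the gas phase. Third in line, set against B3LYP-D3(BJ)/def2-SVP, ωB97X-D/def2-SVP//B3LYP-D3(BJ)/def2-SVP moves the barrier, counted from the reactant at its lowest located minimum, by 0.6 kcal/mol, which counts as about the same, both in electronic energy in the gas phase.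

Where does the step lead? I look at the two ends of the path. I note a -6.5 kcal/mol reaction energy in electronic energy between the minima at the two ends of the path at B3LYP-D3(BJ)/def2-SVP in the gas phase. I find a -4.8 kcal/mol reaction energy in electronic energy between the minima at the two ends of the path at ωB97M-V/def2-TZVP//B3LYP-D3(BJ)/def2-SVP in the gas phase.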